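Two bonds have to be made in `CC(=O)[C:6]#[N+:3][O-:9].C[C:7]#[C:4]CO>>CC(=O)[c:6]1[n:3][o:9][c:4](CO)[c:7]1C`: C6-C7 and O9-C4 form, and no bond between the atoms drawn is broken outright. What gives way is bond multiplicity. C6-N3 is a triple bond on the left of the arrow and drops to a double bond in the ring on the right; C7-C4 is likewise a triple bond on the left and drops to a double bond. N3-O9 is drawn as a single bond on both sides.

One reactant, `CC(=O)[C:6]#[N+:3][O-:9]`, is a nitrile oxide: a chain of three atoms, C6, N3 and O9, with the formal positive charge on N3 and the formal negative charge on O9. C6 also bears an acetyl group. The other reactant, `C[C:7]#[C:4]CO`, is an alkyne. C7 carries a methyl group and C4 a hydroxymethyl group, so the two ends of the triple bond differ and two orientations of the partners can be drawn. The reaction as drawn takes one of them: the carbon end of the nitrile oxide, C6, bonds to the methyl-bearing C7, and the oxygen end, O9, bonds to C4, which bears the hydroxymethyl group.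

These connections give the product `CC(=O)[c:6]1[n:3][o:9][c:4](CO)[c:7]1C`, an isoxazole, whose ring holds five atoms: C6, N3, O9, C4 and C7, in that order. The acetyl group stays on C6, the methyl group on C7 and the hydroxymethyl group on C4, and the hydroxyl group of that side chain takes part in no bond that changes. The formal charges of the nitrile oxide are gone in the product. C6-C7 and O9-C4 form in the same step, and at the saddle point the reacting atoms make up a ring of five atoms. How high is the barrier to this saddle point?

Energies are electronic, at B3LYP-D3(BJ)/def2-SVP; the barrier is counted from the complex of the two partners; each number in a solvent rests on single points at the gas-phase geometries and is set against the gas phase; 0.5 kcal/mol or less counts as about the same. For the step as drawn, the calculation finds a barrier of 15.3 kcal/mol in the gas phase. For acetonitrile, the conductor-like model raises the barrier by 2.4 kcal/mol; SMD raises it by 3.0 kcal/mol. For toluene, the conductor-like model raises the barrier by 1.3 kcal/mol; SMD raises it by 1.9 kcal/mol. In the conductor-like model the barrier comes out 1.1 kcal/mol higher in acetonitrile than in toluene. Charges are IAO charges. The labelled atoms are C6, N3 and O9 of the nitrile oxide and C7 and C4 of the alkyne; at them C6-C7 and O9-C4 form, C6-N3 and C7-C4 drop to double bonds, and N3-O9 stays drawn as a single bond. The labelled atoms bear 0.23 e less charge, whatever its sign, at the transition state than at the reactant end of the path. Of every 100 steps computed alike whose labelled atoms bear over 0.10 e less charge, signs aside, at the transition state, acetonitrile in the conductor-like model lowers the barrier in 31, leaves it about the same in 36 and raises it in 33: this step is one of the 33 with the higher barrier; in SMD acetonitrile raises this step's barrier.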